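`C/[N+:4]([CH2-:9])=[CH:2]/C#N.C[CH:1]=[CH2:8]>>C[N:4]1[CH2:9][C@H:1](C)[CH2:8][C@@H:2]1C#N`

`C/[N+:4]([CH2-:9])=[CH:2]/C#N.O=[N+]([O-])[CH:1]=[CH2:8]>>C[N:4]1[CH2:9][C@H:1]([N+](=O)[O-])[CH2:8][C@@H:2]1C#N`

Taken from left to right as drawn, each of the two reactions is a 1,3-dipolar cycloaddition of an azomethine ylide to an alkene.

Both reactions start from one azomethine ylide, `C/[N+:4]([CH2-:9])=[CH:2]/C#N`: N4 carries a methyl group and the formal positive charge, C9 is a methylene end with the formal negative charge, and C2, doubly bonded to N4, bears a cyano group. Its partner on the left-hand side is an alkene with a methylene end at C8 and a substituted carbon at C1: `C[CH:1]=[CH2:8]` in the methyl member, `O=[N+]([O-])[CH:1]=[CH2:8]` in the nitro member. The right-hand side of each reaction is one molecule with a five-membered ring: `C[N:4]1[CH2:9][C@H:1](C)[CH2:8][C@@H:2]1C#N` for the methyl member, `C[N:4]1[CH2:9][C@H:1]([N+](=O)[O-])[CH2:8][C@@H:2]1C#N` for the nitro member. That ring runs through N4, C9, C1, C8 and C2.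

In both members, C2-C8 and C9-C1 form. C8-C1 drops to a single bond. The carbon-nitrogen double bond of the ylide is single on the right-hand side, and the formal charges on N4 and C9 are gone.

The one group changed is the substituent on C1: a methyl group in the methyl member, a nitro group, bound through its nitrogen, in the nitro member. On the left-hand side it sits on an alkene carbon, on the right-hand side on a ring carbon: on each side, directly on an atom whose bonds change.

Lower means further towards the negative; at 1.0 kcal/mol or less apart, two reaction energies are too close to call; right-hand side less left-hand side, taken between the separate, relaxed molecules of the two sides: that is either member's reaction energy; neither the kind of energy nor the medium changes: each number is an electronic reaction energy in the gas phase; reactants and products keep the structures optimised at B3LYP-D3(BJ)/def2-SVP, at whichever level their energy is computed. At B3LYP-D3(BJ)/def2-SVP the methyl member shows a reaction energy of -56.5 kcal/mol, the nitro member one of -59.0 kcal/mol: a difference of 2.5 kcal/mol, and the nitro member lies lower. At ωB97M-V/def2-TZVP the reaction energy of the methyl member is -63.2 kcal/mol and that of the nitro member -65.1 kcal/mol: the nitro member is lower in reaction energy by 1.9 kcal/mol. Subtracting the methyl member's reaction energy from the nitro member's gives the energy of a formal exchange: the nitro member's reaction forwards, the methyl member's backwards. Between B3LYP-D3(BJ)/def2-SVP and ωB97M-V/def2-TZVP the shifts in reaction energy are -6.7 kcal/mol for the methyl member, -6.1 kcal/mol for the nitro member; the difference was -2.5 kcal/mol and becomes -1.9 kcal/mol: a change of 0.6 kcal/mol. In this class, where 603 pairs of 487 reactions are counted, the median shift of a reaction energy is 6.5 kcal/mol in size, the median change of a difference 0.8 kcal/mol; eight in ten differences change by 1.4 kcal/mol or less; of 488 pairs with a lower member at B3LYP-D3(BJ)/def2-SVP, that member is still the lower at ωB97M-V/def2-TZVP in 442, the other one in 2, and the call is too close in 44; this pair is one of the pairs counted for the class. For a pair of the class that was not counted, the difference at B3LYP-D3(BJ)/def2-SVP is kept as the estimate at ωB97M-V/def2-TZVP, with 1.4 kcal/mol either way covering eight cases out of ten; the lower member stays the lower in 442 of 488 pairs that can be ranked; one reaction energy alone shifts by 6.5 kcal/mol in the median, at least double the 0.8 kcal/mol of a difference; whether either level is right in itself, these counts do not say. For this pair the rule is off by 0.6 kcal/mol, a miss within the 1.4 kcal/mol that covers eight pairs in ten; the nitro member stays the lower member, at B3LYP-D3(BJ)/def2-SVP and at ωB97M-V/def2-TZVP.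

How often such an estimate holds was counted on some computed cases of the class; for further cases it may hold less often.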